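`C1[CH2:9][C@@H:6]2[C@H:5]([OH:1])[C@H:7]12`

A: The hydroxyl group sits on C5, and C5 is bonded to C6 and C7 in a three-membered ring. C6 and C7 also belong to a four-membered ring that holds the methylene carbon C9, which is attached to C6.

B: Write out the step as drawn.

A: It runs `C1[CH2:9][C@@H:6]2[C@H:5]([OH:1])[C@H:7]12>>C([CH3:9])/[CH:7]=[CH:6]\[CH:5]=[O:1]`.

B: Which bonds have to change?

A: C5-C7 and C6-C9 break. O1-H1 breaks as well, and C9-H1 forms. O1-C5 rises to a double bond, and C6-C7 rises to a double bond.

B: What would one expect from the structures alone?

A: The forecaster reasoned that the oxygen lone pairs would weaken the adjacent C5-C7 bond. The forecaster expected C5-C7 to stretch first, and it expected C6-C9 to give way only then. The forecaster thought the shift of H1 from O1 to C9 would be geometrically demanding. A single transition state would then sit on a path in two recognizable stages. The forecaster reasoned that the carbon-carbon cleavages would have advanced at the saddle point, and it expected the hydrogen shift to come behind it. The forecaster concluded that the transition state would be central. The forecaster assumed that the fused bicyclic skeleton would lower the barrier.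

B: Then let us follow the path. What do the numbers refer to?

A: For the energies, unless something else is named, an energy here is an electronic energy at B3LYP-D3(BJ)/def2-SVP in the gas phase, and a barrier is counted from the minimum at the reactant end of the path. For the bonds, bond orders are Wiberg bond orders in the IAO basis.

B: Take the bonds C5-C7 and C6-C9. Where do the atoms stand on the climb?

A: At 27% of the stretch of the path in which the bonds change the electronic energy at B3LYP-D3(BJ)/def2-SVP in the gas phase is 49.1 kcal/mol above the minimum at the reactant end of the path, with C9-H1 at 2.04 Å (bond order 0.03), O1-H1 at 0.97 Å (0.82), C5-C7 at 2.02 Å (0.73), C6-C9 at 1.82 Å (0.95).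

B: Where does the transition state lie?

A: The transition state comes at 66% of the stretch of the path in which the bonds change. The blind forecast that the transition state would be central does not hold: the four forming and breaking bonds have made 37% of their change in bond order at the transition state, on average: by that measure (under 40% early, over 60% late) it is early; where it lies on the way, in per cent of the stretch, is another measure.

B: How high is it?

A: The calculation yields a barrier in electronic energy above the minimum at the reactant end of the path at ωB97M-V/def2-TZVP//B3LYP-D3(BJ)/def2-SVP in the gas phase that comes to 92.6 kcal/mol. Next to it stands a barrier in electronic energy above the minimum at the reactant end of the path at B3LYP-D3(BJ)/def2-SVP in the gas phase that comes to 82.9 kcal/mol. The blind forecast of 34.0 kcal/mol for the barrier in electronic energy above the minimum at the reactant end of the path at B3LYP-D3(BJ)/def2-SVP in the gas phase came out 48.9 kcal/mol too low.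

B: Do the bonds change together or one after the other?

A: Along the path C5-C7 changes before O1-H1. Concerning the sequence of the ring bonds, the blind forecast that C5-C7 would change before C6-C9 along the path has numbers pointing both ways: they lean for it on the climb, where C5-C7 is ahead, but put C6-C9 slightly ahead near the close of the stretch, and neither bond leads by enough on every measure for a firm call. The forecast that the path would run in two stages does not hold: the path has a single stage.

B: Now O1-H1 and C9-H1, near the close of the stretch. Where do they stand?

A: At 98% of the stretch of the path in which the bonds change the electronic energy at B3LYP-D3(BJ)/def2-SVP in the gas phase is 26.5 kcal/mol above the minimum at the reactant end of the path, with C9-H1 at 1.08 Å (bond order 0.88), O1-H1 at 1.70 Å (0.06), C5-C7 at 2.27 Å (0.10), C6-C9 at 2.38 Å (0.04). The point at 98% of that stretch is not the path's end: its energy stands 55.4 kcal/mol above the minimum at the product end of the path. The step has a -28.9 kcal/mol reaction energy in electronic energy between the minima at the two ends of the path at B3LYP-D3(BJ)/def2-SVP in the gas phase.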